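Start at the reactant end of the path, where every bond still stands as drawn on the left of this scheme: `COC(=O)[C@@:8]12[C@H](OC)[C@H](C)[C@@H:5]([CH:4]=[CH:2]1)[O:9][C:3]2=O>>COC(=O)[C:8]1=[CH:2][CH:4]=[CH:5][C@@H](C)[C@H]1OC.O=[C:3]=[O:9]`. The step drawn here, read from left to right, is a retro-Diels-Alder loss of carbon dioxide from the bicyclic adduct of a 2-pyrone and an alkene.

The left-hand molecule is a cage. Two bridgehead atoms, C8 and C5, are joined by three bridges of two atoms each. One bridge is the alkene: C2 sits on C8, C4 sits on C5, and C2-C4 is the double bond. The second bridge is the lactone link: C3 is a carbonyl carbon bonded to C8, and O9 ties C3 to C5. The third bridge is a pair of saturated carbons. The one on C8 carries a methoxy group, and the one on C5 carries a methyl group. Reading round the alkene and lactone bridges, C8, C3, O9, C5, C4 and C2 make a six-membered lactone ring.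

Now look at what sits on the atoms that take part. C8 has no hydrogen. Besides C2, C3 and the methoxy-bearing carbon, it holds a methyl ester. So C8 carries two carbonyl groups as drawn, the lactone carbonyl at C3 and the ester, and it pays to keep them apart: only C3 leaves. C5 holds one hydrogen, and C2 and C4 hold one hydrogen each.

Two bonds break, C8-C3 and C5-O9. These are the two bonds that hold the lactone link in the cage. Cutting them frees C3, O9 and the carbonyl oxygen on C3 as carbon dioxide, `O=[C:3]=[O:9]`, and O9-C3 rises to a double bond in that molecule. What stays behind is a six-membered carbon ring made of C8, C2, C4, C5 and the two saturated carbons: `COC(=O)[C:8]1=[CH:2][CH:4]=[CH:5][C@@H](C)[C@H]1OC`. In this ring C8-C2 rises to a double bond and C4-C5 rises to a double bond, while C2-C4 drops to a single bond. The one alkene of the cage has become a diene, with C8 and C5 at its ends. The ester group stays on C8. The methoxy-bearing carbon still stands next to C8 and the methyl-bearing carbon next to C5, both saturated, as they were in the cage.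

Energies are electronic, at B3LYP-D3(BJ)/def2-SVP in the gas phase, counted from the minimum at the reactant end of the path; how far a bond has come means the share made of its change in Wiberg bond order between the path's two ends. The barrier comes to 28.3 kcal/mol, the reaction energy to -18.5 kcal/mol. At the saddle point C8-C3 measures 1.88 Å (bond order 0.50) and C5-O9 measures 2.06 Å (bond order 0.33). There the two breaking bonds have come 54% of their way on the mean; in its class, 246 steps computed alike, the median is 54% and eight of ten lie between 53% and 55%: this step lies at that median. Halved at the median of their reaction energies, -9.5 kcal/mol, these steps show a median of 54% at the saddle points of the more downhill half and of 54% in the other half: within a point of each other: in this class the two halves do not part; this step is of the more downhill half. Its class beside two others computed alike, in the order of their median reaction energies; each gives that median and the median of how far the bonds have come at the saddle points: 54 steps of the kind a [2+2] cycloaddition of a ketene with an alkyne to a cyclobutenone: -40.7 kcal/mol, 36%; this step's own class, 246 steps: -9.5 kcal/mol, 54%; 422 steps of the kind a Diels-Alder reaction of an azine with an alkene: -5.7 kcal/mol, 42%. In 0 of every 100 steps of this step's class the bond that stands in C8-C3's place is further along at the saddle point than the one in C5-O9's, in 100 the other way round; in 0 the two are level or no call can be made; in this step C5-O9 is the further along. Eight of ten or more of the steps of this step's class keep within one point of its median; allow for as much on a next step of the class. With the geometries unchanged, a better level, ωB97M-V/def2-TZVP, gives this step a barrier of 35.4 kcal/mol and a reaction energy of -13.7 kcal/mol. At ωB97M-V/def2-TZVP the median reaction energy for this step's class would be about -6 kcal/mol in place of -9.5 kcal/mol. At ωB97M-V/def2-TZVP the median reaction energy for the Diels-Alder reaction of an azine with an alkene would be about -12 kcal/mol in place of -5.7 kcal/mol.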